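`Fc1cc(F)cc([CH2:4][OH:3])c1.C[N:5]=[CH2:7]>>Fc1cc(F)cc([CH:4]=[O:3])c1.C[NH:5][CH3:7]`

`c1coc([CH2:4][OH:3])n1.C[N:5]=[CH2:7]>>c1coc([CH:4]=[O:3])n1.C[NH:5][CH3:7]`

Each of the two reactions drawn here, read from left to right, is an uncatalysed transfer of two hydrogens from an alcohol to an imine.

One change between the two structures: the group on C4. The 3,5-difluorophenyl member has a 3,5-difluorophenyl group there; the oxazol-2-yl member has an oxazol-2-yl group, bonded through the ring carbon that stands between the ring oxygen and the ring nitrogen. Note on the rings: the phenyl ring has six carbons and two fluorines, the oxazole ring five atoms, three of them carbon. Everything else is shared. Each alcohol is primary: C4 holds O3 and two hydrogens, one of them H4, and H3 sits on O3. The partner in both is one imine, with a methyl group on N5 and a methylene end at C7. Now the bonds, the same for both members. H4-C4 breaks and H4-C7 forms; O3-H3 breaks and H3-N5 forms. C4-O3 rises to a double bond, and C7-N5 drops to a single bond. The changed group stands directly on C4, an atom that loses its bond to H4. Products: an aldehyde with C4 as the carbonyl carbon, its ring still attached, and dimethylamine, with the former H3 on N5.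

Both kinds of energy are computed on one set of geometries, optimised at B3LYP-D3(BJ)/def2-SVP, with the harmonic frequencies from there; which barrier is the lower is said only for gaps over 1.0 kcal/mol; either member's barrier starts from the separated molecules; every barrier below is computed at B3LYP-D3(BJ)/def2-SVP in the gas phase; a free energy here means 298.15 K and an ideal gas at 1 atm for every molecule; two freely moving molecules have become one body at the saddle point, which trades translation and rotation for vibration, and the free energy counts this trade where the electronic energy does not.

The 3,5-difluorophenyl member's barrier stands at 15.4 kcal/mol and the oxazol-2-yl member's at 18.3 kcal/mol in electronic energy: the two lie 2.9 kcal/mol apart, and the 3,5-difluorophenyl member has the lower barrier.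

In free energy, the 3,5-difluorophenyl member has a barrier of 25.1 kcal/mol and the oxazol-2-yl member one of 28.6 kcal/mol: the 3,5-difluorophenyl member has the lower barrier, by 3.5 kcal/mol.

The 3,5-difluorophenyl member's barrier moves by +9.7 kcal/mol from electronic energy to free energy, the oxazol-2-yl member's by +10.3 kcal/mol; with its sign, as the oxazol-2-yl member's barrier less the 3,5-difluorophenyl member's, the gap reads +2.9 kcal/mol and then +3.5 kcal/mol: a move of 0.6 kcal/mol.

Among 192 counted pairs that 189 reactions of the class form, barriers move by 10.4 kcal/mol in the median, gaps by 0.4 kcal/mol, each taken without its sign; in eight of ten pairs the gap moves by 1.0 kcal/mol at most; of the 103 pairs with a called gap in electronic energy the order is the same in free energy for 88, the other way round for none and too close to call for 15; this pair is one of those counted.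

For a further pair of this class, the gap in electronic energy carries over to free energy as it is, within 1.0 kcal/mol in eight cases of ten; the barriers themselves move at least twice as far: 10.4 kcal/mol in the median against 0.4 kcal/mol; what is counted is what the change of the kind of energy does to a pair's gap, not the error of the harmonic treatment.

Worked on this pair: a move of 0.6 kcal/mol, within the allowance of 1.0 kcal/mol; the pair's order holds: the 3,5-difluorophenyl member has the lower barrier in electronic energy and in free energy.

How often such an estimate holds was counted on some computed cases of the class; for further cases it may hold less often.

Outside that comparison, on the same geometries, the more reliable ωB97M-V/def2-TZVP gives electronic barriers of 26.2 kcal/mol for the 3,5-difluorophenyl member and 29.4 kcal/mol for the oxazol-2-yl member.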